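Question: follow the fragmentation `C/[C:4](=[N:7]/[CH3:6])[CH2:1]C>>C[CH3:1].C[C-:4]=[N+:7]=[CH2:6]` along its computed path and say where the transition state lies, how the changing bonds stand there, and how high the barrier is.

The reactant `C/[C:4](=[N:7]/[CH3:6])[CH2:1]C` is an imine. C4 is the imine carbon; it carries a methyl group and the ethyl group whose methylene carbon is C1. N7 is doubly bonded to C4 and bears the methyl carbon C6, and H6 is one of the hydrogens on C6. The products are ethane, `C[CH3:1]`, and the fragment `C[C-:4]=[N+:7]=[CH2:6]`, in which C4 is drawn with a negative formal charge, N7 with a positive one, and C6 as a terminal methylene group doubly bonded to N7.

Reading the two sides against each other gives the bond changes. The ethyl group departs from the imine carbon, so C1-C4 breaks. The hydrogen leaves the methyl group on nitrogen, so C6-H6 breaks. The same hydrogen ends up on the methylene carbon of the ethyl group, so C1-H6 forms. C6-N7 rises to a double bond. C1 and C6 are separated by C4 and N7 in the reactant, and H6 has to pass between these two carbons.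

Three things are open. Where on the path does the transition state lie? How do the two breaking bonds compare there? How high is the barrier?

Two conventions come in ahead of the numbers: bond orders are Wiberg bond orders in the IAO basis, and the level is B3LYP-D3(BJ)/def2-SVP in the gas phase and the energies are given in electronic energy, unless something else is named; a barrier is counted from the minimum at the reactant end of the path.

The place to start looking is the reactant end of the stretch, with attention on the distance from H6 to C1 and on the bond that holds the ethyl group: at 4% of the stretch of the path in which the bonds change the electronic energy at B3LYP-D3(BJ)/def2-SVP in the gas phase is 36.0 kcal/mol above the minimum at the reactant end of the path, with C1-H6 at 2.19 Å (bond order 0.01), C1-C4 at 2.00 Å (0.84), C6-H6 at 1.09 Å (0.94).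

Next comes the question of the saddle point itself. In the calculation, the transition state lies at 66% of the stretch of the path in which the bonds change, and judged by how far the bond changes have come, the transition state is central. The hydrogen now has two carbon partners to be compared, and the ethyl carbon its distance from C4: at 66% of the stretch of the path in which the bonds change the electronic energy at B3LYP-D3(BJ)/def2-SVP in the gas phase is 85.9 kcal/mol above the minimum at the reactant end of the path, with C1-H6 at 1.41 Å (bond order 0.50), C1-C4 at 2.49 Å (0.30), C6-H6 at 1.39 Å (0.47). As for the two bonds that break, at the transition state, C6-H6 is less advanced than C1-C4. On the shape of the profile, the path has a single stage.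

The height of this point is the answer to the third question. The optimised path has a barrier of 85.9 kcal/mol in electronic energy above the minimum at the reactant end of the path at B3LYP-D3(BJ)/def2-SVP in the gas phase. A single-point energy on the same geometries yields a barrier of 93.6 kcal/mol in electronic energy above the minimum at the reactant end of the path at ωB97M-V/def2-TZVP//B3LYP-D3(BJ)/def2-SVP in the gas phase.

What remains is the product side of the saddle point, where the thing to look at is whether H6 sits with C1 or with C6 and how much bond order is left between C1 and C4: at 76% of the stretch of the path in which the bonds change the electronic energy at B3LYP-D3(BJ)/def2-SVP in the gas phase is 79.7 kcal/mol above the minimum at the reactant end of the path, with C1-H6 at 1.15 Å (bond order 0.79), C1-C4 at 2.53 Å (0.11), C6-H6 at 1.66 Å (0.17).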